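What can be read off the drawing before any number is asked for? The reactant is `C/[CH:4]=[C:7](/N)[N:6](C)[C:8](=O)O`. C4 is an alkene carbon that carries a methyl group and a hydrogen, and it is double-bonded to C7. C7 bears an amino group and is single-bonded to N6. N6 carries a methyl group and the carboxyl carbon C8, which has its carbonyl oxygen and its hydroxyl group.

Which bonds have to change? Both channels share one list. C8-C4 forms. N6-C8 breaks. N6-C7 rises to a double bond, and C7-C4 drops to a single bond. The reacting atoms C4, C7, N6 and C8 form a ring of four atoms at the transition state.

Where, then, is the fork? It lies in the products alone. Channel 1 gives `C/[N:6]=[C:7](/N)[C@H:4](C)[C:8](=O)O`, and channel 2 gives `C/[N:6]=[C:7](\N)[CH:4](C)[C:8](=O)O`. The two drawings differ in the arrangement about the new double bond N6-C7.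

What would one make of this from the structures alone? The forecaster reasoned that the methyl group on N6 would turn away from the side where C8 is handed over to C4. It reasoned that the methyl group would then finish opposite the C4 fragment, which it thought to be the arrangement of channel 2. The forecaster argued that channel 1 would need the methyl group on the side of the migrating carboxyl group, or a twist at the nitrogen, and that either should cost energy in the small ring. The forecaster expected that channel 2 would have the lower barrier by a clear margin.

What has to be fixed before the two saddle points can be set side by side? The meaning of the terms: by bond order is meant the Wiberg bond order in the IAO basis, at B3LYP-D3(BJ)/def2-SVP on the data set's geometries. On the geometry and the bond orders at the two saddle points, the two channels are about the same in the C8-C4 distance, the N6-C8 distance, the mean share of their change in bond order that the two forming and breaking bonds have made and the synchronicity, all at the transition state. On where each saddle point stands between its two sides, the transition state is early in both channels.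

How high is each barrier, and what convention holds? Before any energy: what follows is electronic energy at B3LYP-D3/TZVP in the gas phase wherever nothing else is named, with each barrier counted from the reactant as the data set optimised it on its own. The energies are the RGD1 data set's own, at B3LYP-D3/TZVP; the set assigned each saddle point to its reaction with a trained classifier and reports no path followed from any of them at a DFT level; bond orders and charges are ours, at B3LYP-D3(BJ)/def2-SVP on the data set's geometries.

On the two barriers: the blind forecast that channel 2 would have the lower barrier does not hold: the barrier in electronic energy at B3LYP-D3/TZVP in the gas phase (above the reactant as the data set optimised it on its own) on channel 1, 46.2 kcal/mol, and that on channel 2, 46.2 kcal/mol, are about the same. What is the gap itself? The calculation gives it directly: the barrier in electronic energy at B3LYP-D3/TZVP in the gas phase (above the reactant as the data set optimised it on its own) of channel 2 and that of channel 1 lie 0.0 kcal/mol apart, which counts as about the same.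

Do the product sides tell the channels apart? For the one product the calculation gives a reaction energy on channel 1 of -5.4 kcal/mol in electronic energy at B3LYP-D3/TZVP in the gas phase (between the molecules of the two sides, each as the data set optimised it on its own). For the other product it gives a reaction energy on channel 2 of -5.4 kcal/mol in electronic energy at B3LYP-D3/TZVP in the gas phase (between the molecules of the two sides, each as the data set optimised it on its own). Set side by side, the reaction energy in electronic energy at B3LYP-D3/TZVP in the gas phase (between the molecules of the two sides, each as the data set optimised it on its own) on channel 1, -5.4 kcal/mol, and that on channel 2, -5.4 kcal/mol, are about the same.

Which channel does that leave in front? On the electronic energies, channel 1 and channel 2 lie too close to name a winner.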